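This case begins with a limit on the evidence. The forecaster could see the two structures, the bonds drawn as changing, the level and the medium; it could see no number of the calculation. The step as drawn is `C1C[N+:6]([O-:8])=[CH:4]C1.CO/[CH:5]=[CH:7]/C>>CO[C@H:5]1[C@@H:4]2CCC[N:6]2[O:8][C@@H:7]1C`. As drawn, from left to right, this step is a 1,3-dipolar cycloaddition of a nitrone to an alkene. Partner A is `[O-:8][N+:6]1=[CH:4]CCC1`, which bears C4, N6 and O8, and partner B is `C/[CH:7]=[CH:5]/OC`, which bears C5 and C7. Partner A is a five-membered ring in which N6 carries a positive formal charge, is double-bonded to C4 and bears O8 with a negative formal charge. Partner B is an open alkene: C5 bears the methoxy group and C7 the methyl group. Two bonds form, C4-C5 and O8-C7. C4-N6 drops to a single bond, and C5-C7 drops to a single bond. The product holds a new five-membered ring of C4, C5, C7, O8 and N6, fused to the original ring through C4-N6.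

The forecaster reasoned that the methoxy group would make C7 the nucleophilic end of the alkene. It reasoned that C4 would be the electrophilic site of partner A and that O8 would be its nucleophilic site. The forecaster inferred that joining C4 to C5 and O8 to C7 would be a polarity-mismatched pairing. It expected that mismatch to push the barrier above what a well-matched pairing would give. The forecaster expected both new bonds to form together but unevenly. It reasoned that the partial carbon-carbon bond should be the longer of the two since the nucleophilic oxygen should engage its alkene carbon earlier. It pictured a saddle point roughly midway along the reaction coordinate. The forecaster concluded that the transition state would be central.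

The energies come next. Unless something else is named, barriers are counted from the separated molecules and given in electronic energy, in the gas phase, at ωB97M-V/def2-TZVP//B3LYP-D3(BJ)/def2-SVP. The path computed for this step runs through the endo saddle point, though the exo one is lower in energy. Endo and exo go by the alkene's methyl group here, and not by its ether group. Across the whole step the calculation gives a -30.7 kcal/mol reaction energy between the separate, relaxed molecules of the two sides, in electronic energy at ωB97M-V/def2-TZVP//B3LYP-D3(BJ)/def2-SVP in the gas phase. The saddle point divides into the cost of distorting each partner and the interaction between them. The 20.0 kcal/mol of electronic energy to distort partner A, the 13.8 kcal/mol of electronic energy to distort partner B and the electronic interaction energy of -19.1 kcal/mol between them add up to the barrier of 14.7 kcal/mol in electronic energy above the separated molecules at B3LYP-D3(BJ)/def2-SVP in the gas phase. The electronic distortion energy of partner B at B3LYP-D3(BJ)/def2-SVP in the gas phase, 13.8 kcal/mol, is smaller than that of partner A, 20.0 kcal/mol. The climb to the saddle point is a barrier of 19.7 kcal/mol above the separated molecules, in electronic energy at ωB97M-V/def2-TZVP//B3LYP-D3(BJ)/def2-SVP in the gas phase. The blind forecast of 19.0 kcal/mol for the barrier in electronic energy above the separated molecules at ωB97M-V/def2-TZVP//B3LYP-D3(BJ)/def2-SVP in the gas phase turned out 0.7 kcal/mol too low, which counts as a hit.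

The two new bonds are the next question. The optimised structure has a C4-C5 distance of 2.09 Å at the transition state. The forecast of 2.25 Å for C4-C5 turned out 0.16 Å too long. On the oxygen side the same structure has an O8-C7 distance of 2.05 Å. The forecast of 2.05 Å for O8-C7 turned out exactly right, which counts as a hit. For scale, the path ends with a C4-C5 distance of 1.56 Å at the product end of the path and an O8-C7 distance of 1.43 Å.

Distances alone leave open how far the electrons have moved. For that question, by bond order is meant the Wiberg bond order in the IAO basis, by charge the IAO charge, at B3LYP-D3(BJ)/def2-SVP. The new bonds stand at a C4-C5 bond order of 0.45 at the transition state and an O8-C7 bond order of 0.39. The bonds of the starting molecules show a C4-N6 bond order of 1.28, a C5-C7 bond order of 1.39 and an O8-N6 bond order of 1.20. In terms of progress, C4-C5 has covered 47% of the way to its product bond order, and O8-C7 has covered 42% of the way to its product bond order. The guess that the oxygen would engage its alkene carbon earlier did not hold: C4-C5, though the longer bond, is slightly ahead in bond order. The two forming bonds have made 44% of their change in bond order on average, with a synchronicity of 0.94 at the transition state. Along the path the bonds change in one stage. The blind forecast that the transition state would be central holds: the saddle point is central.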